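Here are the bonds to make and unmake, labelled on the reaction: `C[c:8]1[c:7](O)[c:3](N)[nH:5][c:4]1C>>C[C:8]1=[C:7](O)[C:3]2(N)[C:4]1(C)[NH:5]2`. Sorted by what happens to the bonds, this step stands with steps that start from one molecule, from two public data sets, recomputed at one level, in which likewise a carbon-carbon bond forms, an aromatic carbon-carbon bond becomes a double bond, two aromatic carbon-carbon bonds become single bonds and two aromatic carbon-nitrogen bonds become single bonds. The class takes in which changing bonds share an atom and leaves out all else in a structure; in size the members go up to 9 non-hydrogen atoms.

The bond to make is C3-C4, across the ring, and nothing on the drawing is cut outright; the rest of the job is changes of bond order. The starting material is a pyrrole: a single five-membered ring of C3, C7, C8, C4 and N5, with a hydrogen on N5. The four ring carbons are all substituted: an amino group on C3, a hydroxyl group on C7, and a methyl group each on C8 and C4. C3 and C4 are the two carbons flanking N5, and C7 and C8 complete the ring between them. Each of C7-C3, C4-C8, C3-N5 and N5-C4 drops to a single bond. C7-C8 rises to a double bond. The product is a fused bicycle with the same atoms: a four-membered carbon ring of C3, C7, C8 and C4, and a three-membered ring of C3, C4 and N5, the two rings sharing C3-C4. C3 now bears the amino group, C4 bears its methyl group, and both are bonded to N5 and to each other. The hydroxyl group and the remaining methyl group stand on the new double bond.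

The two barriers told here count from the minimum at the reactant end of the path; in this class one molecule passes through the saddle point; all at B3LYP-D3(BJ)/def2-SVP, geometries and harmonic frequencies too, as an ideal gas at 298.15 K and 1 atm. The Gibbs free energy of activation is the electronic barrier plus the changes in zero-point energy and thermal enthalpy, plus the entropy term, which is minus the temperature times the change in entropy. This step has an electronic barrier of 92.8 kcal/mol; in free energy it stands at 92.0 kcal/mol: a correction of -0.8 kcal/mol. In the 58 steps counted for this class the median correction is -1.8 kcal/mol, four in five from -2.8 kcal/mol to -0.9 kcal/mol; this step's correction lies over that range. For a further step of the class: its electronic barrier less 1.8 kcal/mol, margin 1.0 kcal/mol: enough in at least four of five counted steps. Here: 92.8 kcal/mol less 1.8 kcal/mol leaves 91.0 kcal/mol, against 92.0 kcal/mol computed: 1.0 kcal/mol apart, inside the margin; the margin is the longer of that range's two sides from the median, so a step beyond the end nearer the median can still lie inside it.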